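`CO[C:6](=O)[CH-:2][N+:7](C)(C)[CH2:4][C:1](F)=[CH2:8]>>CO[C:6](=O)[C@H:2]([CH2:8][C:1](F)=[CH2:4])[N:7](C)C`

`CO[C:6](=O)[CH-:2][N+:7](C)(C)[CH2:4][C:1](C(F)(F)F)=[CH2:8]>>CO[C:6](=O)[C@@H:2]([CH2:8][C:1](C(F)(F)F)=[CH2:4])[N:7](C)C`

Each of the two reactions drawn here, read from left to right, is a [2,3]-sigmatropic rearrangement of an allylic sulfonium or ammonium ylide.

What stays the same in both reactions: the ammonium ylide frame. N7 carries the formal positive charge, two methyl groups, C2 and C4. C2 carries the formal negative charge, one hydrogen and the methyl ester through C6. C4 is a methylene linking N7 to C1, and C1 has a double bond to the terminal methylene C8.

The bond changes are the same in both: C8-C2 forms, C4-N7 breaks, C1-C4 rises to a double bond and C8-C1 drops to a single bond.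

The one thing that differs is the group on C1: a fluorine atom in the fluoro member, and in the trifluoromethyl member a trifluoromethyl group, bonded to C1 through its own carbon. C1 is the central carbon of the allyl unit. It gets no new partner and keeps its neighbours, and it stands next to both C4, which loses N7, and C8, which gains C2.

Each product is a neutral tertiary amine and still a methyl ester. N7 keeps C2 and its two methyl groups, and the formal charges are gone. C2 carries its hydrogen, the ester, N7 and the new arm, and is drawn as a stereocentre. That arm runs from C2 through C8 to C1, which keeps its fluorine or trifluoromethyl group and now has the double bond to the terminal methylene C4.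

Either member's barrier starts from the reactant at its lowest located minimum; the barriers are given in electronic energy, all of them at B3LYP-D3(BJ)/def2-SVP; no lower barrier is named where the two lie within 1.0 kcal/mol; both media use one set of geometries, optimised in the gas phase.

The fluoro member's barrier stands at 10.5 kcal/mol and the trifluoromethyl member's at 8.4 kcal/mol in the gas phase; the trifluoromethyl member's is the lower by 2.1 kcal/mol.

For the fluoro member the barrier in a conductor-like polarizable continuum model of toluene is 10.7 kcal/mol, for the trifluoromethyl member it is 8.0 kcal/mol; the trifluoromethyl member's is the lower by 2.7 kcal/mol.

With the change of medium the fluoro member's barrier moves by +0.2 kcal/mol and the trifluoromethyl member's by -0.4 kcal/mol: the gap (the trifluoromethyl member's barrier less the fluoro member's) goes from -2.1 kcal/mol to -2.7 kcal/mol and so moves by 0.6 kcal/mol.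

Among 30 counted pairs that 38 reactions of the class form, a single barrier moves by a median of 0.4 kcal/mol, the gap of a pair by a median of 0.3 kcal/mol, signs left aside; eight of ten gaps stay within 1.1 kcal/mol; taken over the 15 pairs whose gap is called in the gas phase: the same order in the conductor-like model of toluene in 13, the other order in none, too close to call in 2; the class's count takes in this pair too.

As for a further pair of this class, the gap in the gas phase carries over to the conductor-like model of toluene as it is, within 1.1 kcal/mol in eight cases of ten; a barrier by itself moves by 0.4 kcal/mol in the median, more than a gap (0.3 kcal/mol) but less than twice as far; how true the continuum model is lies outside these numbers.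

With 0.6 kcal/mol, the move of this pair's gap lies within the allowance of 1.1 kcal/mol; the pair's order holds: the trifluoromethyl member has the lower barrier in the gas phase and in the conductor-like model of toluene.

How often such an estimate holds was counted on some computed cases of the class; for further cases it may hold less often.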